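Question: in the step `COC[C@@H:8]1[C:6](=O)[C:2](C)=[C:7]1C>>COC/[CH:8]=[C:7](\C)[C:2](C)=[C:6]=O`, which bonds change between the labelled atoms, and what barrier does the calculation give for it?

One bond has to be broken, C6-C8, and no bond forms between atoms that were apart in the reactant. C6-C2 rises to a double bond, C7-C8 rises to a double bond, and C2-C7 drops to a single bond.

As drawn, from left to right, this step is an electrocyclic ring opening of a cyclobutenone to a vinylketene.

The reactant is a single molecule with a four-membered ring of carbon atoms, running from C8 to C6 to C2 to C7 and back to C8. C6 is the ring's carbonyl carbon and carries the oxygen outside the ring. C2 and C7 are joined by the ring's carbon-carbon double bond, and each bears a methyl group. C2 stands next to the carbonyl carbon. C8 is the one saturated ring carbon: a stereocentre bonded to C6, to C7, to one hydrogen and to a methoxymethyl group. The bond that breaks, C6-C8, therefore joins the carbonyl carbon to the stereocentre.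

The product is an open-chain isomer with no ring. New in it is a ketene unit, in which C6 bears only its oxygen and its double bond to C2. Also new is the double bond C7-C8, at which C8 bears its hydrogen and the methoxymethyl group and is no longer a stereocentre. As drawn, the methoxymethyl group stands cis to the methyl group on C7 across this double bond. No hydrogen changes its atom, and the bonds within the methoxymethyl group stay as they are.

Electronic energies in the gas phase, barriers from the reactant at its lowest located minimum; both levels on geometries from B3LYP-D3(BJ)/def2-SVP.

This step's barrier is 30.0 kcal/mol at M06-2X/def2-TZVP and 31.0 kcal/mol at ωB97M-V/def2-TZVP: it moves by +1.0 kcal/mol.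

Over 578 steps of the class, computed alike, that change has a median of +0.8 kcal/mol; its middle eight tenths run from +0.4 kcal/mol to +1.2 kcal/mol: this step lies inside that span.

For a next step of this class computed alike: add the class's median to the barrier at M06-2X/def2-TZVP and allow for 0.4 kcal/mol: so near the sum came to the barrier at ωB97M-V/def2-TZVP in eight of ten or more of these steps.

Held against this step: the sum, 30.8 kcal/mol, lies 0.2 kcal/mol from the barrier at ωB97M-V/def2-TZVP, 31.0 kcal/mol: inside the allowance.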